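I start with what stays put. Both reactions use the same diene, `C/[CH:2]=[CH:4]/[CH:9]=[CH2:5]`, and both send it against an aldehyde. The difluoromethyl member runs as `C/[CH:2]=[CH:4]/[CH:9]=[CH2:5].FC(F)[CH:8]=[O:3]>>C[C@H:2]1[CH:4]=[CH:9][CH2:5][C@@H:8](C(F)F)[O:3]1`. The acetoxymethyl member runs as `C/[CH:2]=[CH:4]/[CH:9]=[CH2:5].CC(=O)OC[CH:8]=[O:3]>>CC(=O)OC[C@H:8]1[CH2:5][CH:9]=[CH:4][C@@H:2](C)[O:3]1`.

I read the bonds off the drawings. Two bonds form in each reaction: C5-C8 and C2-O3. C9-C4 rises to a double bond. C5-C9 and C4-C2 drop to single bonds, and so does C8-O3. The product holds a ring of six atoms, with O3 in it.

Now the one change. It is the group on C8: difluoromethyl in one reaction, acetoxymethyl in the other. C8 gains a bond, so the change sits directly on a reacting atom. That gives me three questions. What does the swap do to the barrier? How far has each new bond come at each transition state? Where does each reaction end?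

I fix my yardstick now: unless something else is named, barriers are counted from the separated molecules and given in electronic energy, in the gas phase, at ωB97M-V/def2-TZVP//B3LYP-D3(BJ)/def2-SVP. On the barrier, going from the difluoromethyl member to the acetoxymethyl member raises the barrier in electronic energy above the separated molecules at ωB97M-V/def2-TZVP//B3LYP-D3(BJ)/def2-SVP in the gas phase by 4.2 kcal/mol, from 15.9 kcal/mol to 20.1 kcal/mol.

Next, the two transition states, one at a time. In the difluoromethyl member the reacting atoms form a ring of six atoms, endo. In the acetoxymethyl member they form a ring of six atoms, endo.

For progress along the bonds I need a scale: the bond orders are of Wiberg's kind, in the IAO basis, at B3LYP-D3(BJ)/def2-SVP. I take C5-C8 up now, the new bond at the carbon I changed, and set it against C2-O3, the new bond at the oxygen on that carbon. C5-C8 is further along than C2-O3 at the transition state of the difluoromethyl member. Now the other member: at the transition state of the acetoxymethyl member, C5-C8 is further along than C2-O3.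

How do the shares of change compare between the two? The two members are about the same in the mean share of their change in bond order that the two forming bonds have made, the share of its change in bond order that C5-C8 has made, the share of its change in bond order that C2-O3 has made and the synchronicity, all at the transition state.

I move on to where each reaction ends. The reaction energy in electronic energy between the separate, relaxed molecules of the two sides at ωB97M-V/def2-TZVP//B3LYP-D3(BJ)/def2-SVP in the gas phase for the difluoromethyl member, -35.2 kcal/mol, is lower than that for the acetoxymethyl member, -29.7 kcal/mol.

I close with the two barriers once more. The barrier in electronic energy above the separated molecules at B3LYP-D3(BJ)/def2-SVP in the gas phase for the difluoromethyl member, 10.5 kcal/mol, is lower than that for the acetoxymethyl member, 14.4 kcal/mol.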